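Problem. Two small molecules, `N=[C:8]=[CH2:3]` and `O=[CH:2][NH2:5]`, combine into one product according to `N=[C:8]=[CH2:3].O=[CH:2][NH2:5]>>[H]/N=[C:8](/[CH2:3][CH:2]=O)[NH2:5]`. How high is the barrier of this step, and where between the two sides does its transition state stand? The convention of the answer is this: unless something else is named, an energy here is an electronic energy at B3LYP-D3/TZVP in the gas phase, and a barrier is counted from the separate reactants, each as the data set optimised it on its own. The energies are the RGD1 data set's own, at B3LYP-D3/TZVP; the set assigned the saddle point to this reaction with a trained classifier and reports no path followed from it at a DFT level; bond orders and charges are ours, at B3LYP-D3(BJ)/def2-SVP on the data set's geometries.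

Solution. The drawn structures fix the bookkeeping. In the reactants, C8 is the middle carbon of a cumulated unit, bonded to the methylene carbon C3 on one side and to an imine nitrogen on the other. In the second reactant, N5 is an amino nitrogen bonded to the formyl carbon C2. In the product, N5 stands on C8 and the formyl carbon stands on C3. Two new bonds are therefore needed: C3-C2 forms and C8-N5 forms. One old bond goes: N5-C2 breaks. The bond C3-C8, drawn double in the reactant, drops to a single bond in the product. The four reacting atoms C2, C3, C8 and N5 make a ring of four atoms at the transition state.

What remains to be decided is how far each bond has changed at the saddle point and what this costs. The forecaster reasoned that C8 is the electrophilic site and mistook N5 for the nucleophilic end of its molecule (which in a neutral amide is the oxygen), concluding that their contact should be developed at the saddle point. The forecaster judged the cleavage at the formyl carbon to be the costly part, because the delocalisation of the nitrogen lone pair into the carbonyl group would be given up. It reasoned that C3 would accept the formyl group poorly through a four-membered arrangement, so that the new carbon-carbon contact should still be long while the old carbon-nitrogen bond should be stretched yet unsevered. The forecaster held that a four-centre arrangement with no proton relay should cost much energy, even though the product was expected to be the stabler side.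

A word on terms comes next: by bond order is meant the Wiberg bond order in the IAO basis, by charge the IAO charge, at B3LYP-D3(BJ)/def2-SVP on the data set's geometries. The geometry of the saddle point shows lengths of 2.33 Å for C3-C2 and 1.59 Å for C8-N5 and 1.57 Å for N5-C2 at the transition state. On the forming carbon-carbon contact, the forecast of 2.15 Å for C3-C2 came out 0.18 Å too short. On the breaking carbon-nitrogen bond, the forecast of 1.68 Å for N5-C2 came out 0.11 Å too long, which counts as a hit. The bond orders give each bond its share of change: C8-N5 stands at 65% of its change in bond order, and C3-C2 stands at 29% of its change in bond order. For the bond that breaks, N5-C2 stands at 38% of its change in bond order. Comparing the two new bonds, at the transition state, C8-N5 is further along than C3-C2. The former double bond appears as C3-C8 with a bond order of 1.30 at the transition state. The charges place -0.50 e on C3 and 0.28 e on C2. As a measure of the whole, on average the three forming and breaking bonds stand at 44% of their change in bond order, and the transition state is central.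

Now the energies. For the forward step the calculation gives a 46.4 kcal/mol barrier in electronic energy at B3LYP-D3/TZVP in the gas phase (above the separate reactants, each as the data set optimised it on its own). On this height, the blind forecast of 37.0 kcal/mol for the barrier in electronic energy at B3LYP-D3/TZVP in the gas phase (above the separate reactants, each as the data set optimised it on its own) came out 9.4 kcal/mol too low. Between the two sides the calculation gives a reaction energy of -19.6 kcal/mol in electronic energy at B3LYP-D3/TZVP in the gas phase (between the molecules of the two sides, each as the data set optimised it on its own). For the back reaction it gives a reverse barrier of 66.0 kcal/mol in electronic energy at B3LYP-D3/TZVP in the gas phase (above the product as the data set optimised it on its own).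

In short: a barrier of 46.4 kcal/mol in electronic energy at B3LYP-D3/TZVP in the gas phase (above the separate reactants, each as the data set optimised it on its own); a central transition state.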